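Bonds to make and break, named by the atom labels of `CC(=O)[C:5]([CH:6]=[CH2:8])=[N+:7]=[N-:1]>>CC(=O)[C:5]1=[CH:6][CH2:8][N:1]=[N:7]1`.

As drawn, from left to right, this step is a 1,5-electrocyclisation of a vinyldiazo compound to a 3H-pyrazole.

C8-N1 forms: the methylene end of the vinyl group closes onto the terminal nitrogen of the diazo group. That is the one new link between atoms, and no pair of atoms bonded on the left comes apart on the right. C8-C6 drops to a single bond, and C6-C5 rises to a double bond. The double bond from the diazo carbon to its nitrogen is drawn single on the right.

The reactant, `[CH2:8]=[CH:6][C:5](=[N+:7]=[N-:1])C(C)=O`, is an open-chain diazo compound with a formal plus charge on N7 and a formal minus charge on N1. An acetyl group sits on C5, C6 carries one hydrogen and C8 carries two. The product, `CC(=O)C1=CCN=N1`, is a five-membered ring with no formal charges, and it holds three carbons and two adjacent nitrogens.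

Throughout this class one molecule becomes another; the geometries, the harmonic frequencies and the energies all come from one level, B3LYP-D3(BJ)/def2-SVP in the gas phase; both reaction energies are differences between the reactant and the product, each at its lowest located minimum, product side less reactant side; 298.15 K, every species an ideal gas at 1 atm. For this step the calculation gives a reaction energy of -0.3 kcal/mol in electronic energy and of 1.5 kcal/mol in free energy: its correction is +1.8 kcal/mol. +1.6 kcal/mol is the entropy term by itself: with the count of molecules unchanged, translation carries over and rotation nearly so; the remaining +0.2 kcal/mol of the correction comes from zero-point energy and thermal enthalpy. Whatever the class, over 14,077 computed steps in which one molecule becomes another, the largest with 26 non-hydrogen atoms, the median correction is 0.0 kcal/mol, four in five from -1.7 kcal/mol to +2.8 kcal/mol; without a class to go by, the estimate is the electronic reaction energy itself, give or take 2.8 kcal/mol. The 97 steps counted for this class have their median correction at +1.8 kcal/mol, and four in five of the corrections lie between +1.0 kcal/mol and +2.4 kcal/mol; this step lies inside that range. On a further step of the class the estimate of the reaction energy in free energy is its electronic reaction energy plus 1.8 kcal/mol, give or take 0.8 kcal/mol, as far as that range reaches from the median; a margin here is on the correction alone, not on the reaction energy's own accuracy. On this step the coarser rule adds nothing: -0.3 kcal/mol against 1.5 kcal/mol computed, 1.8 kcal/mol apart, inside the coarser rule's margin of 2.8 kcal/mol. With the class's median, -0.3 kcal/mol plus 1.8 kcal/mol, the estimate for this step, 1.5 kcal/mol, meets the computed value to the tenth; on this step the class's rule is the closer of the two. This step's electronic reaction energy is better taken from ωB97M-V/def2-TZVP, which on the same geometries gives -8.1 kcal/mol. In free energy that makes -6.3 kcal/mol, which is downhill, not uphill.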